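What does it cost a methyl radical to attach itself to one carbon of a six-membered ring that carries a hydroxyl group?

The step, as drawn with the substrate and the methyl radical on the left, is `O(C)c1cc(ccc1O)/C=C(/C(N/N=C(\C)c1c(O)c2[cH:2][cH:1]c(O)cc2oc1=O)=O)C#N.[CH3:9]>>c1(ccc(c(OC)c1)O)/C=C(/C(=O)N/N=C(/c1c(O)c2c(C=C([C@@H:1]([CH3:9])[CH:2]2)O)oc1=O)C)C#N`.

In kind, the step is an attack of a small carbon radical on a ring carbon of a six-membered aromatic ring.

Which bonds have to change? One new bond appears: C1-C9 forms, between a ring carbon and the radical carbon. No bond breaks. In the ring, C2-C1 turns into a single bond.

What sits on and beside the reacting atoms? C1 bears one hydrogen, and its other ring neighbour bears the hydroxyl group. C2 also bears one hydrogen and is bonded to a ring-fusion carbon. In the product C1 holds hydrogen and the methyl group and is drawn as a stereocentre, the odd electron is drawn on C2, and the hydroxyl-bearing carbon has a double bond to its other ring neighbour.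

What length does the ring bond have in the reactant? The substrate has C2-C1 measuring 1.37 Å at the path's start.

How far apart are C1 and C9 in the transition structure, and what has become of the ring bond there? The optimised structure shows C1-C9 at 2.16 Å in the transition structure, beside C2-C1 measuring 1.40 Å in the transition structure.

What do the same two bonds measure on the other side of the step? The computation yields a C1-C9 distance of 1.54 Å at the product end of the path, together with C2-C1 at 1.50 Å at the path's end.

That leaves the energy: how high is the climb, and where does the step come out?

A neural network potential named OrbMol v2 produced both geometries and energies.

For the energies, the measure is gas-phase free energy (298 K, 1 atm, Grimme's treatment of low modes), from the separate molecules.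

The addition faces a 21.2 kcal/mol barrier. The path began from a single initial conformer.

The balance of the two sides is a -0.3 kcal/mol reaction energy between the separate, relaxed molecules of both sides. The potential was trained to match ωB97M-V with def2-TZVPD. To match DFT on like steps, the energy of the separated reactants was raised by four tenths of a kcal/mol.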